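In `N#C/[CH:4]=[CH:5]/C(F)(F)F.FC(F)(F)[C:10](=[O:9])[O:2][OH:8]>>N#C[C@@H:4]1[C@@H:5](C(F)(F)F)[O:8]1.FC(F)(F)[C:10]([OH:9])=[O:2]` the bonds to be made are C4-O8, C5-O8 and H8-O9, and the bonds to be broken are O8-H8 and O8-O2. The step drawn here, read from left to right, is an epoxidation of an alkene by a peracid (the Prilezhaev reaction).

The alkene, `N#C/[CH:4]=[CH:5]/C(F)(F)F`, has one hydrogen on each of its two carbons. C4 carries a cyano group and C5 carries a trifluoromethyl group, and these two groups are drawn trans across the C4-C5 double bond. The peracid, `[O:9]=[C:10]([O:2][OH:8])C(F)(F)F`, is a short chain: a trifluoromethyl group sits on the carbonyl carbon C10, O9 is the carbonyl oxygen, O2 is singly bonded to C10, O8 is joined to O2 through the peroxide link, and H8 sits on O8 at the end of the chain.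

O8 is the atom that passes to the alkene. It gives up its bonds to O2 and to H8 and takes C4 and C5 as its new partners. H8 stays with the acid part and ends up on O9. On the alkene side, the C4-C5 double bond drops to a single bond. On the acid side, C10-O9 drops to a single bond and O2-C10 rises to a double bond, which swaps the roles of the two oxygens on C10: O2 is now the carbonyl oxygen and O9 carries the hydrogen. The cyano group and both trifluoromethyl groups are drawn unchanged on the two sides of the arrow.

What is new in `N#C[C@H:4]1[O:8][C@@H:5]1C(F)(F)F` is a three-membered ring of C4, C5 and O8, with each carbon keeping its hydrogen and its group. The other product is the carboxylic acid `O=C(O)C(F)(F)F`.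

Gas phase, electronic energies, barriers from the separated molecules; the geometries come from B3LYP-D3(BJ)/def2-SVP. This step's barrier reads 32.2 kcal/mol at M06-2X/def2-TZVP and 29.1 kcal/mol at ωB97M-V/def2-TZVP, a move by -3.1 kcal/mol. The class's own record, 149 steps computed alike: a median move of -3.9 kcal/mol, eight of ten from -4.4 kcal/mol to -3.1 kcal/mol: this step lies at the upper edge of that span. Add the class's median to a barrier at M06-2X/def2-TZVP: in eight of ten or more of these steps the sum lay within 0.8 kcal/mol of the barrier at ωB97M-V/def2-TZVP; on a next step of the class allow for as much. For this step too the sum came within the allowance: 28.3 kcal/mol, 0.8 kcal/mol from its barrier at ωB97M-V/def2-TZVP.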